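How high is the barrier of the step `C[N-:4][N+:1]#[C:6]c1ccccc1.C[C:8]#[CH:7]>>C[n:4]1[n:1][c:6](-c2ccccc2)[c:8](C)[cH:7]1` at each level of theory used here, and how far does it shift from the level at which the structures were optimised?

Two bonds have to be made, C6-C8 and N4-C7, and none is drawn as breaking. C6-N1 and C8-C7 are drawn as triple bonds in the reactants and stand as ring bonds in the product. The methyl-bearing N4 carries the formal negative charge, its neighbour N1 carries the positive one, and C6 bears the phenyl group. In the other partner, C8 bears the methyl group and C7 bears a hydrogen. Closing both new bonds gives a five-membered ring of N4, N1, C6, C8 and C7. As drawn, from left to right, this step is a 1,3-dipolar cycloaddition of a nitrile imine to an alkyne.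

The saddle point and the minima on both sides were optimised at B3LYP-D3(BJ)/def2-SVP in gas phase, and every other level here is a single point on those structures. What barrier does each level give, what reaction energy, and what shift against the geometry's own level?

What follows is electronic energy at B3LYP-D3(BJ)/def2-SVP in the gas phase, with each barrier counted from the complex of the two partners, wherever nothing else is named. The calculation gives this step a barrier that comes to 12.1 kcal/mol in electronic energy above the complex of the two partners at B3LYP-D3(BJ)/def2-SVP in the gas phase. The path between its two minima has a -102.8 kcal/mol reaction energy in electronic energy between the minima at the two ends of the path at B3LYP-D3(BJ)/def2-SVP in the gas phase.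

The next level keeps the dispersion-corrected functional and changes the basis set. Its single points give a barrier that comes to 10.9 kcal/mol in electronic energy above the complex of the two partners at B3LYP-D3(BJ)/6-31G(d)//B3LYP-D3(BJ)/def2-SVP in the gas phase. For the whole path there is a -102.8 kcal/mol reaction energy in electronic energy between the minima at the two ends of the path at B3LYP-D3(BJ)/6-31G(d)//B3LYP-D3(BJ)/def2-SVP in the gas phase. In electronic energy in the gas phase, the change from B3LYP-D3(BJ)/def2-SVP to B3LYP-D3(BJ)/6-31G(d)//B3LYP-D3(BJ)/def2-SVP lowers the barrier, counted from the complex of the two partners, by 1.2 kcal/mol.

The level after that keeps this basis set and leaves out the dispersion term. The step then has a barrier that comes to 11.8 kcal/mol in electronic energy above the complex of the two partners at B3LYP/6-31G(d)//B3LYP-D3(BJ)/def2-SVP in the gas phase. The path has a -101.5 kcal/mol reaction energy in electronic energy between the minima at the two ends of the path at B3LYP/6-31G(d)//B3LYP-D3(BJ)/def2-SVP in the gas phase. In electronic energy in the gas phase, the change from B3LYP-D3(BJ)/def2-SVP to B3LYP/6-31G(d)//B3LYP-D3(BJ)/def2-SVP moves the barrier, counted from the complex of the two partners, by 0.3 kcal/mol: the two values count as about the same.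

The remaining level changes both the functional and the basis set. On the same structures, the calculation yields a barrier that comes to 11.8 kcal/mol in electronic energy above the complex of the two partners at PBE0-D3(BJ)/def2-TZVP//B3LYP-D3(BJ)/def2-SVP in the gas phase. Its figure for the path is a -108.5 kcal/mol reaction energy in electronic energy between the minima at the two ends of the path at PBE0-D3(BJ)/def2-TZVP//B3LYP-D3(BJ)/def2-SVP in the gas phase. In electronic energy in the gas phase, the change from B3LYP-D3(BJ)/def2-SVP to PBE0-D3(BJ)/def2-TZVP//B3LYP-D3(BJ)/def2-SVP moves the barrier, counted from the complex of the two partners, by 0.3 kcal/mol: the two values count as about the same. Outside that comparison, ωB97M-V/def2-TZVP, which benchmarks usually find more accurate, gives this step a reaction energy of -106.1 kcal/mol on the same geometries.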